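Let me begin with what the forecaster could see, and what it could not. It had the structures, the bonds that change, the level, the medium and the question. It had no number from the calculation. You get the same view, so here is the reaction as drawn: `[cH:9]1[c:6](c(C(CCc2cc3c(cccc3)cc2)=O)cc[c:10]1N)[O:8][C:7](C)([CH:1]=[CH2:4])C>>[CH:1](=[C:7](C)C)[CH2:4][C@@H:9]1[C:10](N)=CC=C([C:6]1=[O:8])C(=O)CCc1cc2ccccc2cc1`.

Read the drawing with me. In the reactant, O8 links the benzene ring at C6 to C7. C7 carries two methyl groups and a vinyl unit made of C1 and C4. C9 is a ring carbon bearing a hydrogen, and it lies between C6 and C10. C10 carries the amino group. The ring carbon on the other side of C6 carries a ketone chain that ends in a naphthalene ring. In the product, C9 bears the new chain, O8 is a ketone oxygen on C6, and C1 and C7 share a double bond. So C4-C9 forms and C7-O8 breaks. O8-C6 becomes double, C1-C7 becomes a double bond, and C4-C1 turns into a single bond.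

The change drawn is a Claisen rearrangement of an allyl aryl ether.

What did the forecaster make of the energy? The forecaster reasoned that the step gives up the benzene ring of the reactant, and that this cost should weigh on the barrier. It reasoned that the tertiary C7 should weaken the carbon-oxygen bond. It thought that the methyl groups and allylic delocalisation would stabilise positive character developing at C7. The forecaster argued that the amino group should push electron density onto C9 and make it more nucleophilic toward C4. It expected the acyl group to make the aryloxy fragment a better leaving group. In the forecaster's view these effects should take energy off the barrier.

And the geometry? The forecaster expected the tertiary centre to stretch C7-O8. It reasoned that C4-C9 should stay long because bond breaking should run ahead of bond making.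

Now to the calculation. The energies and coordinates were produced by the neural network potential OrbMol v2. Gas-phase electronic energy is meant, counted from the path's first minimum.

How high is the step? You are looking at a barrier that comes to 30.4 kcal/mol. The blind guess of 29.0 kcal/mol for the barrier ended up 1.4 kcal/mol too low. The same step carries a reaction energy of 3.4 kcal/mol from one end of the path to the other. The barrier comes from one initial conformer.

Next, the bonds. Wiberg bond orders were taken from GFN2-xTB. In the allyl unit the computation finds C4-C1 with a bond order of 1.51 in the transition state and C1-C7 with a bond order of 1.39. Around the oxygen and the ring you find O8-C6 with a bond order of 1.43, C6-C9 with a bond order of 1.20 and C9-C10 with a bond order of 1.23. And the two bonds that form and break? They appear as C4-C9 with a bond order of 0.32 and C7-O8 with a bond order of 0.27.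

Turn to the lengths, beginning with the new bond. The optimised structure has a C4-C9 length of 2.20 Å at the saddle. The forecast of 2.45 Å for C4-C9 proved 0.25 Å too long. Beside it stands C4-C9 at 1.57 Å at the product end.

What about the carbon-oxygen bond? Here you read C7-O8 at 1.46 Å at the path's start and C7-O8 at 2.13 Å at the transition state. The forecast of 2.40 Å for C7-O8 lay 0.27 Å too long. The potential stands in for ωB97M-V/def2-TZVPD. To match DFT on like steps, the energy of the saddle point was lowered by three tenths of a kcal/mol.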